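A: Start with what the forecaster could see. It had the drawn reactant `C=CO[C@@H](C=C)OC(C)C`, the drawn product `CC(C)O/C=C\CCC=O`, the list of bonds that change, and the word that the six reacting atoms make a boat. It had no energy, no length and no bond order from any calculation.

B: Then read me the structures.

A: With labels the reactant is `CC(C)O[C@@H:7]([O:1][CH:3]=[CH2:8])[CH:6]=[CH2:9]`. O1 links the vinyl group, C3 and C8, to C7. C7 also bears the isopropoxy group and the second vinyl group, C6 and C9. In the step C8-C9 forms and O1-C7 breaks. In the product C3 and O1 are an aldehyde, and C7 and C6 are the double bond of an enol ether, while C8-C3 and C6-C9 have dropped to single bonds.

B: How did the reasoning go from there?

A: The forecaster reasoned that the isopropoxy oxygen on C7 would decide the matter. It expected bond breaking to run in front of bond making, so that C7 would carry some positive character at the saddle point. The forecaster thought that the second oxygen would donate into that charge. That donation should take something off the barrier of a plain allyl vinyl ether.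

B: And the boat?

A: The forecaster argued that the boat would cost about as much as the alkoxy group saves. Its barrier guess was the plain chair value it assumed, with these two corrections set against each other.

B: What about the geometry?

A: The forecaster pictured a dissociative arrangement. It expected the breaking bond to be stretched beyond its normal length, and it expected the forming bond to be still long. With breaking advanced and forming incomplete, the forecaster judged that the transition state would be central overall.

B: Now the optimised structures. Where does the breaking bond start, and where is it at the top?

A: The reactant has an O1-C7 distance of 1.43 Å at the reactant end of the path, and the saddle point has an O1-C7 distance of 2.09 Å at the transition state. On this bond, the forecast of 2.05 Å for O1-C7 came out 0.04 Å too short, which counts as a hit.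

B: And the carbon-carbon contact?

A: The saddle point shows a C8-C9 distance of 2.53 Å, against a C8-C9 distance of 1.54 Å at the product end of the path. The blind forecast of 2.30 Å for C8-C9 at the transition state came out 0.23 Å too short.

B: Lengths of two different kinds of bond are awkward to set side by side. Is there a common measure?

A: Bond orders. A word on terms: by bond order is meant the Wiberg bond order in the IAO basis, by charge the IAO charge, at B3LYP-D3(BJ)/def2-SVP. The calculation finds a bond order of 0.28 for O1-C7 at the transition state and a bond order of 0.25 for C8-C9.

B: How far along is each bond, then?

A: O1-C7 has covered 69% of the way to its product bond order, and C8-C9 has covered 24% of the way to its product bond order. As for the sequence, along the path O1-C7 changes before C8-C9, and the path has a single stage.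

B: What of the other four bonds of the ring?

A: On the vinyl ether side there is a bond order of 1.42 for C3-O1 at the transition state and a bond order of 1.54 for C8-C3. On the allyl side there is a bond order of 1.30 for C7-C6 and a bond order of 1.59 for C6-C9.

B: Where does that place the saddle point on the path?

A: On average the two forming and breaking bonds stand at 47% of their change in bond order. Regarding its position, the blind forecast that the transition state would be central holds: the transition state is central.

B: Then the energies. What is the convention?

A: It is this: unless something else is named, an energy here is an electronic energy at M06-2X/def2-TZVP on geometries from B3LYP-D3(BJ)/def2-SVP in the gas phase, and a barrier is counted from the minimum at the reactant end of the path. Across the whole step the computation yields a reaction energy in electronic energy between the minima at the two ends of the path at M06-2X/def2-TZVP//B3LYP-D3(BJ)/def2-SVP in the gas phase that comes to -13.0 kcal/mol.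

B: And the height of the boat saddle point?

A: The climb comes out as a barrier of 33.1 kcal/mol in electronic energy above the minimum at the reactant end of the path at M06-2X/def2-TZVP//B3LYP-D3(BJ)/def2-SVP in the gas phase. Here the blind forecast of 31.0 kcal/mol for the barrier in electronic energy above the minimum at the reactant end of the path at M06-2X/def2-TZVP//B3LYP-D3(BJ)/def2-SVP in the gas phase came out 2.1 kcal/mol too low.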